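The forecaster reasoned from `Cl[C:3]#[N+:5][N-:6]c1ccccc1.CS[C:2]#[CH:9]>>CS[c:2]1[n:6](-c2ccccc2)[n:5][c:3](Cl)[cH:9]1` that a step in which two new bonds close a ring and none breaks should release a great deal of energy. As drawn, from left to right, this step is a 1,3-dipolar cycloaddition of a nitrile imine to an alkyne. Partner A is `Cl[C:3]#[N+:5][N-:6]c1ccccc1`, which bears C3, N5 and N6, and partner B is `[CH:9]#[C:2]SC`, which bears C2 and C9. Partner A runs from C3 through N5 to N6, with a triple bond drawn between C3 and N5 and formal charges on N5 and N6. In the drawing C3 carries the chlorine and N6 the phenyl ring. Partner B has its triple bond between C9 and C2. C2 carries the sulfur with its methyl group, and C9 carries the alkyne hydrogen. The ends of these two chains must meet, C3 with C9 and N6 with C2. In the product these atoms stand in a five-membered ring with N5.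

From so large a release of energy the forecaster concluded that the transition state should be early. Both forming bonds would then still be long at that point. The forecaster reasoned that the sulfur group on C2 would push electron density onto C9. That should make C9 the nucleophilic end of partner B. The forecaster assumed that C3 would be the electrophilic end of partner A and that the chlorine would sharpen that character. It judged that the phenyl ring on N6 would draw negative charge away from N6 and would leave that end less nucleophilic. The strongest orbital interaction should therefore run between C3 and C9. The forecaster pictured a geometry in which C3 and C9 would stand clearly closer to each other than N6 and C2 at the transition state. For the barrier the forecaster argued that partners of these two kinds should have a small orbital gap. It expected the sulfur group to lower that gap further, and it inferred the size of the barrier from that small gap.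

Now to the calculation, and to the geometry of the saddle point. It is a true saddle point, with a single imaginary frequency of 244i cm-1. Along the path the bonds change in one stage. At this point the reacting atoms form a ring of five atoms. The optimised structure has C3-C9 measuring 2.33 Å at the transition state. The forecast of 2.15 Å for C3-C9 came out 0.18 Å too short. For the other forming bond the same structure has N6-C2 measuring 2.68 Å. The forecast of 2.60 Å for N6-C2 came out 0.08 Å too short, which counts as a hit. Of the stretching of the two forming bonds in the imaginary mode, C3-C9 makes up 82%. The path closes with C3-C9 measuring 1.42 Å at the product end of the path and N6-C2 measuring 1.38 Å.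

For the electronic side of the geometry, bond orders are Wiberg bond orders in the IAO basis and charges are IAO charges, at B3LYP-D3(BJ)/def2-SVP. The saddle point carries a C3-C9 bond order of 0.20 at the transition state and an N6-C2 bond order of 0.11. The bonds already present in the two partners stand at an N5-N6 bond order of 1.45, a C3-N5 bond order of 2.00 and a C9-C2 bond order of 2.59. C3-C9 stands at 15% of its change in bond order, and N6-C2 stands at 9% of its change in bond order. Along the path N6-C2 lags behind C3-C9. The two forming bonds have made 12% of their change in bond order on average at the transition state. On where the transition state lies along the path, the blind forecast that the transition state would be early holds: the transition state is early.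

The energies remain. The setting, unless another is named: electronic energy, B3LYP-D3(BJ)/def2-TZVP//B3LYP-D3(BJ)/def2-SVP, the gas phase, with a barrier measured from the separated molecules. The opening question is what the two partners pay in shape. The electronic distortion energy of partner B at B3LYP-D3(BJ)/def2-SVP in the gas phase, 2.9 kcal/mol, is smaller than that of partner A, 5.5 kcal/mol. Set against these stands an electronic interaction energy of -9.3 kcal/mol between the two distorted partners at the transition state at B3LYP-D3(BJ)/def2-SVP in the gas phase. For the step as a whole the calculation has a reaction energy of -104.3 kcal/mol at B3LYP-D3(BJ)/def2-TZVP//B3LYP-D3(BJ)/def2-SVP in the gas phase, in electronic energy, between the separate, relaxed molecules of the two sides. The height of the saddle point is the last question. The climb comes to a barrier of 6.7 kcal/mol at B3LYP-D3(BJ)/def2-TZVP//B3LYP-D3(BJ)/def2-SVP in the gas phase, in electronic energy, above the complex of the two partners. The barrier in electronic energy above the separated molecules in the gas phase, always with the saddle point and the minima on both sides as optimised at B3LYP-D3(BJ)/def2-SVP, comes to 2.9 kcal/mol at M06-2X/6-311+G(d,p), 3.4 kcal/mol at ωB97M-V/def2-TZVP, 3.0 kcal/mol at ωB97X-D/def2-SVP and 1.2 kcal/mol at B3LYP-D3(BJ)/def2-TZVP. The blind forecast of 10.0 kcal/mol for the barrier in electronic energy above the separated molecules at B3LYP-D3(BJ)/def2-TZVP//B3LYP-D3(BJ)/def2-SVP in the gas phase came out 8.8 kcal/mol too high.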